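Study notes on one saddle point and the several numbers that all get called its barrier. The step as drawn: `C/[CH:7]=[CH:1]\[CH:9]=[O:2].CO/[CH:5]=[CH:4]\C>>CO[C@@H:5]1[O:2][CH:9]=[CH:1][C@@H:7](C)[C@@H:4]1C`. In the left partner, C7 carries a methyl group, C1 is its neighbour and bears only hydrogen, and C9 is the aldehyde carbon with O2 on it. In the right partner, C5 carries a methoxy group and C4 carries a methyl group. So every carbon that gets a new bond has a substituent on it, with C7 and C4 each bearing a methyl group and C5 keeping its methoxy group in the product. C7-C4 forms and O2-C5 forms, so a ring of six atoms closes in the product. C7-C1 drops to a single bond, C9-O2 drops to a single bond, C4-C5 drops to a single bond, and C1-C9 rises to a double bond.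

As drawn, from left to right, this step is a hetero-Diels-Alder reaction of a heterodiene with an alkene.

What is open here: how high is this step, in which kind of energy, and counted from where? And how far apart do the answers lie?

Convention for these notes: unless something else is named, an energy here is an electronic energy at ωB97M-V/def2-TZVP on geometries from B3LYP-D3(BJ)/def2-SVP in the gas phase and a barrier is counted from the separated molecules. The reference value for everything below is an 18.3 kcal/mol barrier above the separated molecules, in electronic energy at ωB97M-V/def2-TZVP//B3LYP-D3(BJ)/def2-SVP in the gas phase.

Now up the ladder of energy kinds, keeping the separated molecules as the zero. With zero-point energy in, the step has a 20.6 kcal/mol barrier above the separated molecules, in electronic energy with zero-point energy at ωB97M-V/def2-TZVP//B3LYP-D3(BJ)/def2-SVP in the gas phase. The next rung is enthalpy, where the climb comes out as a 19.4 kcal/mol barrier above the separated molecules, in enthalpy at ωB97M-V/def2-TZVP//B3LYP-D3(BJ)/def2-SVP in the gas phase. Then free energy, with the calculation placing the saddle point at a 34.9 kcal/mol barrier above the separated molecules, in free energy (harmonic, 1 atm) at ωB97M-V/def2-TZVP//B3LYP-D3(BJ)/def2-SVP in the gas phase. Changing the treatment of low modes leaves us with a 34.8 kcal/mol barrier above the separated molecules, in free energy (low modes after Grimme, 1 atm) at ωB97M-V/def2-TZVP//B3LYP-D3(BJ)/def2-SVP in the gas phase.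

One more thing can be varied, the standard state. The standard state of a free energy for a dissolved species is a fixed reference concentration of that species, in place of a fixed gas pressure. On that reference the harmonic treatment has a 33.0 kcal/mol barrier above the separated molecules, in free energy (harmonic, 1 M) at ωB97M-V/def2-TZVP//B3LYP-D3(BJ)/def2-SVP in the gas phase. The low-mode treatment there has a 32.9 kcal/mol barrier above the separated molecules, in free energy (low modes after Grimme, 1 M) at ωB97M-V/def2-TZVP//B3LYP-D3(BJ)/def2-SVP in the gas phase.

Now the zero itself. The two partners also form a complex, and that minimum at the reactant end of the path is a starting point of its own. Counted from there, the step has a 23.8 kcal/mol barrier above the complex of the two partners, in electronic energy at ωB97M-V/def2-TZVP//B3LYP-D3(BJ)/def2-SVP in the gas phase. The same starting point in free energy carries a 27.5 kcal/mol barrier above the complex of the two partners, in free energy (low modes after Grimme, 1 atm) at ωB97M-V/def2-TZVP//B3LYP-D3(BJ)/def2-SVP in the gas phase. How far apart do the two zeros lie? Counted from the complex of the two partners the barrier in electronic energy at B3LYP-D3(BJ)/def2-SVP in the gas phase is 7.4 kcal/mol higher than counted from the separated molecules. One caution: in a basis of this size each partner borrows the other's basis functions once the two are close, which lowers the complex and the transition state by a few kcal/mol against the separated molecules (basis-set superposition).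

Where does the step lead? The path shows a reaction energy that comes to -26.1 kcal/mol between the minima at the two ends of the path, in electronic energy at B3LYP-D3(BJ)/def2-SVP in the gas phase. The step has a reaction energy that comes to -30.5 kcal/mol between the minima at the two ends of the path, in electronic energy at ωB97M-V/def2-TZVP//B3LYP-D3(BJ)/def2-SVP in the gas phase.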